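In the methyl member, `C[C:8]#[N+:7][O-:6].COC[C:1]#[CH:2]>>COC[c:1]1[o:6][n:7][c:8](C)[cH:2]1`, a methyl group sits on C8, the carbon end of the three-atom unit C8, N7, O6. The cyclopropyl member has `[O-:6][N+:7]#[C:8]C1CC1` in that place, with a cyclopropyl group on the same carbon. The alkyne `[CH:2]#[C:1]COC` is common to both members: C1 carries the methoxymethyl group and C2 carries a hydrogen. Two bonds form, C8-C2 and O6-C1, and they close a five-membered ring, drawn as `COC[c:1]1[cH:2][c:8](C)[n:7][o:6]1` and `COC[c:1]1[cH:2][c:8](C2CC2)[n:7][o:6]1`. On the drawn structures, C8-N7 and C2-C1 are triple on the left and double in the ring on the right. The one change therefore stands directly on an atom that gains a bond.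

From these structures, the forecaster reasoned that both groups would act as small alkyl donors and that the electronic change at C8 would be slight. The forecaster expected the cyclopropyl ring to act as a weak donor through its bent bonds and to make C8 somewhat more nucleophilic, which should help the bond forming to C2. It judged that either group on this carbon would perturb the cycloaddition only weakly. The forecaster concluded that the two barriers would be essentially the same, with the cyclopropyl member very slightly favored.

The setting, unless another is named: electronic energy, ωB97M-V/def2-TZVP//B3LYP-D3(BJ)/def2-SVP, the gas phase, with a barrier measured from the separated molecules. The blind forecast that the two barriers would come out about the same does not hold: the barrier in electronic energy above the separated molecules at ωB97M-V/def2-TZVP//B3LYP-D3(BJ)/def2-SVP in the gas phase for the cyclopropyl member, 12.1 kcal/mol, is lower than that for the methyl member, 13.3 kcal/mol. On the size of the gap, the blind forecast of 0.4 kcal/mol for the gap between the two barriers in electronic energy above the separated molecules at ωB97M-V/def2-TZVP//B3LYP-D3(BJ)/def2-SVP in the gas phase came out 0.8 kcal/mol too small. Set side by side in the calculation, the barrier in electronic energy above the separated molecules at ωB97M-V/def2-TZVP//B3LYP-D3(BJ)/def2-SVP in the gas phase of the cyclopropyl member lies 1.2 kcal/mol below that of the methyl member.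

Turn now to the two transition states, beginning with C8-C2, the bond that forms at the carbon carrying the changed group. O6-C1 is the next bond to ask about. The bond orders are of Wiberg's kind, in the IAO basis, at B3LYP-D3(BJ)/def2-SVP. The two members are about the same in the mean share of their change in bond order that the two forming bonds have made, the share of its change in bond order that C8-C2 has made, the share of its change in bond order that O6-C1 has made and the synchronicity, all at the transition state. On the place of the saddle point along the path, the transition state is early in both members.

The step ends at the ring, and there the reaction energy in electronic energy between the separate, relaxed molecules of the two sides at ωB97M-V/def2-TZVP//B3LYP-D3(BJ)/def2-SVP in the gas phase for the methyl member, -85.4 kcal/mol, and that for the cyclopropyl member, -86.1 kcal/mol, are about the same. The geometries have their own energies, and there the barrier in electronic energy above the separated molecules at B3LYP-D3(BJ)/def2-SVP in the gas phase for the cyclopropyl member, 8.1 kcal/mol, is lower than that for the methyl member, 9.3 kcal/mol.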